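As drawn in `O=[N+]([O-])c1cccc([C:4]2=[CH:10][C@@H:8]3[CH:2]=[CH:7][C@H:6]2[CH2:5][CH2:11]3)c1>>O=[N+]([O-])c1cccc(-[c:4]2[cH:10][cH:8][cH:2][cH:7][cH:6]2)c1.[CH2:5]=[CH2:11]`, C4 carries a benzene ring with a nitro group in the meta position relative to the bond to C4. C4 is also double-bonded to C10 and singly bonded to the bridgehead C6. The other bridgehead, C8, is bonded to C10, C2 and C11, while C6 is bonded to C4, C7 and C5. C2 and C7 form the second double bond of the bicycle, and C5 and C11 form its saturated two-carbon bridge. The step drawn here, read from left to right, is a retro-Diels-Alder loss of an alkene from a bicyclooctadiene to an arene. C8-C11 and C6-C5 break, so the two-carbon bridge leaves as `[CH2:5]=[CH2:11]`. C5-C11 rises to a double bond. The six-membered ring of C4, C10, C8, C2, C7 and C6 remains and becomes the new benzene ring of `O=[N+]([O-])c1cccc(-[c:4]2[cH:10][cH:8][cH:2][cH:7][cH:6]2)c1`, still joined at C4 to the nitro-bearing ring.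

How high is the barrier for losing both bridge bonds, and on which side of zero does the reaction energy fall? How far do these numbers differ from level to level? The saddle point and the minima on both sides were optimised at B3LYP-D3(BJ)/def2-SVP, and every other level here is a single point on those geometries. Energies are given in electronic energy at B3LYP-D3(BJ)/def2-SVP in the gas phase, unless something else is named, and a barrier is counted from the reactant at its lowest located minimum. The calculation finds a barrier in electronic energy above the reactant at its lowest located minimum at B3LYP-D3(BJ)/def2-SVP in the gas phase that comes to 29.7 kcal/mol. Between the two sides of the step stands a -1.4 kcal/mol reaction energy in electronic energy between the separate, relaxed molecules of the two sides at B3LYP-D3(BJ)/def2-SVP in the gas phase.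

The first single point yields a barrier in electronic energy above the reactant at its lowest located minimum at B3LYP/6-31G(d)//B3LYP-D3(BJ)/def2-SVP in the gas phase that comes to 30.5 kcal/mol. The two sides of the step are separated by a -8.6 kcal/mol reaction energy in electronic energy between the separate, relaxed molecules of the two sides at B3LYP/6-31G(d)//B3LYP-D3(BJ)/def2-SVP in the gas phase. Set against the level of the geometries, in electronic energy in the gas phase, the change from B3LYP-D3(BJ)/def2-SVP to B3LYP/6-31G(d)//B3LYP-D3(BJ)/def2-SVP moves the barrier, counted from the reactant at its lowest located minimum, by 0.9 kcal/mol, which counts as about the same.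

Two single points remain, and these two differ in basis set. The first yields a barrier in electronic energy above the reactant at its lowest located minimum at PBE0-D3(BJ)/def2-SVP//B3LYP-D3(BJ)/def2-SVP in the gas phase that comes to 35.8 kcal/mol. Its value for the two sides is an 8.8 kcal/mol reaction energy in electronic energy between the separate, relaxed molecules of the two sides at PBE0-D3(BJ)/def2-SVP//B3LYP-D3(BJ)/def2-SVP in the gas phase. Set against the level of the geometries, in electronic energy in the gas phase, the change from B3LYP-D3(BJ)/def2-SVP to PBE0-D3(BJ)/def2-SVP//B3LYP-D3(BJ)/def2-SVP raises the barrier, counted from the reactant at its lowest located minimum, by 6.1 kcal/mol. The second yields a barrier in electronic energy above the reactant at its lowest located minimum at PBE0-D3(BJ)/def2-TZVP//B3LYP-D3(BJ)/def2-SVP in the gas phase that comes to 33.5 kcal/mol. Its value for the two sides is a 4.2 kcal/mol reaction energy in electronic energy between the separate, relaxed molecules of the two sides at PBE0-D3(BJ)/def2-TZVP//B3LYP-D3(BJ)/def2-SVP in the gas phase. Against the same reference, in electronic energy in the gas phase, the change from B3LYP-D3(BJ)/def2-SVP to PBE0-D3(BJ)/def2-TZVP//B3LYP-D3(BJ)/def2-SVP raises the barrier, counted from the reactant at its lowest located minimum, by 3.9 kcal/mol.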